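Which bonds change in this boron-bearing cyclopentadiene, and what barrier do two kinds of calculation give the step?

Let us start with the reaction as drawn, `C[B:4](C)[C@H:5]1[CH:6]=[CH:9][CH:8]=[C:3]1c1cc(F)cc(F)c1>>C[B:4](C)[C@@H:6]1[CH:5]=[C:3](c2cc(F)cc(F)c2)[CH:8]=[CH:9]1`, and with the groups on and beside the reacting atoms. C5 is the one saturated carbon of the five-membered ring. It bears a hydrogen and the boron atom B4, and B4 carries two methyl groups, which makes this a dimethylboryl group. On one side of C5 stands C3, which has no hydrogen and bears the aryl group, a phenyl ring with two fluorine atoms, each meta to the point of attachment. On the other side of C5 stands C6, which bears a hydrogen and nothing else beyond its ring bonds. As drawn, from left to right, this step is a [1,5]-sigmatropic shift of a boryl group around a cyclopentadiene ring.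

Now follow the ring round from C5. The reactant has two carbon-carbon double bonds, C6-C9 and C8-C3, and the single bond C9-C8 joins them. C8 and C9 each bear one hydrogen. The boron atom passes from C5 to its ring neighbour C6: B4-C6 forms and B4-C5 breaks. The four ring bonds that answer to this change are these: C5-C3 rises to a double bond, C9-C8 rises to a double bond, C6-C9 drops to a single bond, and C8-C3 drops to a single bond. Every hydrogen stays on its carbon, the aryl group stays on C3, and the five carbons remain one ring. What is new in the product, `C[B:4](C)[C@H:6]1[CH:9]=[CH:8][C:3](c2cc(F)cc(F)c2)=[CH:5]1`, is the place of the boron: C6 is now the saturated carbon, bearing B4 and its hydrogen, and C5, with its hydrogen, stands between C6 and the aryl-bearing C3.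

The geometries come from B3LYP-D3(BJ)/def2-SVP; the barriers, electronic energies in the gas phase, count from the reactant at its lowest located minimum. 5.2 kcal/mol at B3LYP-D3(BJ)/def2-SVP, 4.0 kcal/mol at ωB97M-V/def2-TZVP: this step's barrier moves by -1.2 kcal/mol between the two. The class's own record, 44 steps computed alike: a median move of -1.2 kcal/mol, eight of ten from -2.3 kcal/mol to -0.5 kcal/mol: this step lies inside that span. For a next step of this class computed alike: add the class's median to the barrier at B3LYP-D3(BJ)/def2-SVP and allow for 1.1 kcal/mol: in eight of ten or more of these steps the sum lay that near the barrier at ωB97M-V/def2-TZVP. For this step the sum is 4.0 kcal/mol and the barrier at ωB97M-V/def2-TZVP 4.0 kcal/mol: 0.0 kcal/mol apart, within the allowance; without the median added the miss is 1.2 kcal/mol; this step is one of the 44 steps counted.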